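In this case two chlorine atoms sit on the reacting carbon of one species, and a dioxolane ring sits next to the triple bond of the other. The carbene `[Cl:8][C:9][Cl:1]` has C9 as its only carbon, and C9 carries Cl8 and Cl1 and no other substituent. The alkyne `[CH:7]#[C:4]C1OCCO1` is terminal: C7 carries one hydrogen, and C4 carries the acetal carbon of the ring. That ring is five-membered and holds two oxygens, two methylene groups and the acetal carbon. Both oxygens are bonded to the acetal carbon, and neither is bonded to C4 or C7, so the acetal carbon stands between them and the triple bond.

The step as drawn is `[Cl:8][C:9][Cl:1].C1COC([C:4]#[CH:7])O1>>C1COC([C:4]2=[CH:7][C@:9]2([Cl:8])[Cl:1])O1`. One carbon of the carbene ends up bonded to both carbons of the alkyne, and no atom is lost: every atom of the two reactants reappears in the product `[Cl:8][C:9]1([Cl:1])[CH:7]=[C:4]1C1OCCO1`. That product holds a three-membered ring of three carbons, a cyclopropene, beside the unchanged five-membered ring. Within the three-membered ring, one carbon bears both chlorines, one bears the hydrogen and one bears the acetal carbon, and a double bond joins the latter two. Read atom by atom, C9 carries two bonds in the carbene and four in the product. C4 and C7 are joined by three bonds in the alkyne and by two in the product, and each of them acquires one new single bond to C9. C7 keeps its hydrogen, C4 keeps the acetal carbon, and C9 keeps both chlorines, each drawn with a single bond on both sides of the arrow. The drawings give the connectivity of the step and no energy.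

No structure was relaxed in a solvent: each number there rests on single points at the gas-phase geometries and is set against the gas phase; energies are electronic, at B3LYP-D3(BJ)/def2-SVP, the barrier counted from the complex of the two partners; 0.5 kcal/mol or less counts as about the same. The calculation gives this addition a barrier of 2.0 kcal/mol in the gas phase. In the conductor-like model acetonitrile raises the barrier by 0.5 kcal/mol and toluene raises it by 0.3 kcal/mol: both count as about the same as in the gas phase. In SMD acetonitrile lowers the barrier by 0.2 kcal/mol and toluene lowers it by 0.5 kcal/mol: both count as about the same as in the gas phase. For toluene SMD leaves the barrier 0.8 kcal/mol below the conductor-like model's, the larger of the two gaps between the models. By charge is meant the IAO charge. The labelled atoms are C9, Cl8 and Cl1 of the carbene and C4 and C7 of the alkyne: C9-C7 and C9-C4 form, and C7-C4 goes from a triple bond to a double bond as drawn. The labelled atoms bear 0.19 e less charge, whatever its sign, at the transition state than at the reactant end of the path. Take 100 steps computed alike whose labelled atoms bear over 0.10 e less charge, signs aside, at the transition state: acetonitrile in the conductor-like model lowers the barrier in 31 of them, leaves it about the same in 36 and raises it in 33; this step is among the 36 with about the same barrier; in SMD acetonitrile leaves this step's barrier about the same.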